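Notes to self on this cycloaddition, structures first. The reaction is `COC(=O)[CH:2]=[N+:9]=[N-:1].COC[CH:7]=[CH2:4]>>COC[C@H:7]1[N:1]=[N:9][C@H:2](C(=O)OC)[CH2:4]1`. The diazo partner `COC(=O)[CH:2]=[N+:9]=[N-:1]` has a methyl ester group on C2; C2 is double-bonded to N9, which carries the formal positive charge, and the terminal N1 carries the formal negative charge. The alkene partner `COC[CH:7]=[CH2:4]` has an unsubstituted methylene end, C4, and an inner carbon, C7, that bears a methoxymethyl group. The product `COC[C@H:7]1[N:1]=[N:9][C@H:2](C(=O)OC)[CH2:4]1` is a five-membered ring in which C2 still holds the ester and C7 still holds the methoxymethyl group, with C4 as the ring methylene between them.

Bookkeeping of bonds as drawn. C2-C4 forms. N1-C7 forms. C2-N9 drops to a single bond, and C4-C7 drops to a single bond. The nitrogen-nitrogen link is drawn double on both sides, so I leave it alone. At the saddle point the reacting atoms form a ring of five atoms, and the ester carbonyl group is s-cis to the reacting C2-N9 double bond.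

Questions to carry along the path. Where in the stretch of bond change does the transition state lie? How high is it? How do the two new bonds compare at the top? Is there any stop on the way, or is it one pass?

Conventions, so I do not trip over them later: by bond order is meant the Wiberg bond order in the IAO basis, by charge the IAO charge. And for energies: barriers are counted from the complex of the two partners; unless something else is named they are given in electronic energy, in the gas phase, at B3LYP-D3(BJ)/def2-SVP.

Start at the reactant end and look at the two gaps that have to close, carbon to carbon and nitrogen to carbon. In the calculation, at 1% of the stretch of the path in which the bonds change the electronic energy at B3LYP-D3(BJ)/def2-SVP in the gas phase is 11.6 kcal/mol above the complex of the two partners, with C2-C4 at 2.63 Å (bond order 0.06), N1-C7 at 2.60 Å (0.05).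

Next thing to look at is the top of the profile, again through the same two contacts. On its location, the transition state comes at 39% of the stretch of the path in which the bonds change. There, at 39% of the stretch of the path in which the bonds change the electronic energy at B3LYP-D3(BJ)/def2-SVP in the gas phase is 22.5 kcal/mol above the complex of the two partners, with C2-C4 at 2.20 Å (bond order 0.37), N1-C7 at 2.23 Å (0.32). On the character of that point, judged by how far the bond changes have come, the transition state is early. As for the two new bonds against each other, C2-C4 and N1-C7 are about equally far along at the transition state.

The height question now has its answer from the path itself: the computed profile has a 22.5 kcal/mol barrier in electronic energy above the complex of the two partners at B3LYP-D3(BJ)/def2-SVP in the gas phase. A single-point refinement on the same geometry yields a 24.1 kcal/mol barrier in electronic energy above the complex of the two partners at ωB97M-V/def2-TZVP//B3LYP-D3(BJ)/def2-SVP in the gas phase.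

For each new bond I also want the place where its own change is at the midpoint. For the carbon-carbon contact, C2-C4 reaches half of its change at 48% of the stretch of the path in which the bonds change. For the nitrogen-carbon contact, N1-C7 reaches half of its change at 52% of that stretch.

On whether anything interrupts the route, the path has a single stage.

Finally the product end. What to check here is how the two ring-closing contacts stand and where the energy sits relative to the starting complex: at 97% of the stretch of the path in which the bonds change the electronic energy at B3LYP-D3(BJ)/def2-SVP in the gas phase is 14.4 kcal/mol below the complex of the two partners, with C2-C4 at 1.58 Å (bond order 0.95), N1-C7 at 1.64 Å (0.89).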